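`Fc1cc(F)cc(-c2cc[n:6]cc2)c1.[CH2:9]1[O:8][O:3]1`

Start at the reacting atoms. N6 is the ring nitrogen of a pyridine; it carries no substituent, and each of the two ring carbons flanking it carries one hydrogen. Across the ring from N6, at the para carbon, sits an aryl group: a phenyl ring with two fluorines, each meta to the carbon that links the two rings. On the other partner, C9 carries two hydrogens and is bonded to both O8 and O3, and those two oxygens are bonded to each other. The step as drawn: `Fc1cc(F)cc(-c2cc[n:6]cc2)c1.[CH2:9]1[O:8][O:3]1>>Fc1cc(F)cc(-c2cc[n+:6]([O-:8])cc2)c1.[CH2:9]=[O:3]`. The step drawn here, read from left to right, is an oxidation of a pyridine at nitrogen to its N-oxide by a dioxirane.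

The left side pairs the neutral aryl pyridine `Fc1cc(F)cc(-c2cc[n:6]cc2)c1` with the dioxirane `[CH2:9]1[O:8][O:3]1`, a three-membered ring. The right side holds two molecules as well. One is the N-oxide `[O-:8][n+:6]1ccc(-c2cc(F)cc(F)c2)cc1`, drawn with a positive formal charge on N6 and a negative formal charge on O8. The other is formaldehyde, `[CH2:9]=[O:3]`, built from C9, O3 and the two hydrogens of C9.

Now the bonds, atom by atom. N6-O8 forms, a new bond between the ring nitrogen and the oxygen it receives. O8-O3 breaks. O8-C9 breaks as well. O8 passes from the three-membered ring to N6, ending up bonded to N6 alone. O3-C9 rises to a double bond, and the ring of the dioxirane is gone from the product side.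

Reaction energies are differences between the separate, relaxed molecules of the two sides; the geometries come from B3LYP-D3(BJ)/def2-SVP and stay the same at both levels; the comparison is of electronic energies in the gas phase. This step's reaction energy is -34.2 kcal/mol at B3LYP/def2-SVP and -34.9 kcal/mol at B3LYP-D3(BJ)/def2-SVP, a shift of -0.7 kcal/mol. Over 36 counted steps of this class, the same change of level shifts the reaction energy by -0.7 kcal/mol in the median, by -1.3 kcal/mol to -0.3 kcal/mol in eight of ten; among those counted, this step lies inside that span. For a further step in this class, the reaction energy at B3LYP-D3(BJ)/def2-SVP is estimated as the one at B3LYP/def2-SVP less 0.7 kcal/mol, allowing 0.6 kcal/mol, as far as that span reaches from the median; it is the shift's spread that the margin measures: how near either level comes to the true value is another matter; 0.6 kcal/mol of margin on a median of 0.7 kcal/mol is more than half: what carries to a further step is the direction of the shift more than its size. On this step -34.2 kcal/mol less 0.7 kcal/mol gives -34.9 kcal/mol, which is the value computed at B3LYP-D3(BJ)/def2-SVP to the tenth; the rule aside, 0.7 kcal/mol separates the value at B3LYP/def2-SVP from the value at B3LYP-D3(BJ)/def2-SVP. On the same geometries the more reliable ωB97M-V/def2-TZVP gives this step a reaction energy of -27.0 kcal/mol.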